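`N#CC[C:7]#[N+:5][S-:1].C[C:9](C)=[N:6]CC#N`

We have two bonds to make at this board, C7-C9 and S1-N6, in this reaction: `N#CC[C:7]#[N+:5][S-:1].C[C:9](C)=[N:6]CC#N>>C[C:9]1(C)[C:7](CC#N)=[N:5][S:1][N:6]1CC#N`. As drawn, from left to right, this step is a 1,3-dipolar cycloaddition of a nitrile sulfide to an imine. This way round is computed here as a rival to the other one; whether partners of these two kinds take it in an experiment is not said here.

Let us read the left side slowly. In the nitrile sulfide, S1 carries the formal negative charge and N5 the formal positive one, and C7 is joined to N5 by a triple bond. C7 also bears a methylene group with a cyano group on it. In the imine, C9 bears two methyl groups and is joined to N6 by a double bond, and N6 bears a methylene group with a cyano group of its own.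

Now the right side. Nothing is drawn as breaking. C7-N5 is drawn triple on the left and double on the right, and C9-N6 drops to a single bond. The product holds a five-membered ring. Going round it we pass C9, C7, N5, S1 and N6. The formal charges on S1 and N5 are gone from the drawing, C9 is a ring carbon that still holds both methyl groups, and each cyano group is drawn alike on the two sides.

With the drawing read, we walk the path from the left side to the right. Energies are given in electronic energy at B3LYP-D3(BJ)/def2-SVP in the gas phase, unless something else is named, and a barrier is counted from the complex of the two partners. The bond orders are of Wiberg's kind, in the IAO basis.

Let us put our eyes on the pairs C7 and C9, and S1 and N6: at 1% of the stretch of the path in which the bonds change the electronic energy at B3LYP-D3(BJ)/def2-SVP in the gas phase is 12.4 kcal/mol above the complex of the two partners, with C7-C9 at 2.65 Å (bond order 0.05), S1-N6 at 2.79 Å (0.05).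

How high is the saddle point? The calculation gives a barrier in electronic energy above the complex of the two partners at B3LYP-D3(BJ)/def2-SVP in the gas phase that comes to 20.7 kcal/mol. Beside it we write a barrier in electronic energy above the complex of the two partners at ωB97M-V/def2-TZVP//B3LYP-D3(BJ)/def2-SVP in the gas phase that comes to 24.3 kcal/mol.

Where does the transition state lie? The transition state lies at 38% of the stretch of the path in which the bonds change.

How far have the two forming bonds come at the transition state? The two forming bonds have made 34% of their change in bond order at the transition state, on average: by that measure (under 40% early, over 60% late) it is early; where it lies on the way, in per cent of the stretch, is another measure. Along the path the bonds change in one stage.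

We look again at C7-C9 and S1-N6: at 97% of the stretch of the path in which the bonds change the electronic energy at B3LYP-D3(BJ)/def2-SVP in the gas phase is 10.2 kcal/mol below the complex of the two partners, with C7-C9 at 1.56 Å (bond order 0.93), S1-N6 at 2.02 Å (0.83).

At 97% of that stretch the path is not yet at its end: the energy there lies 10.1 kcal/mol above the minimum at the product end of the path. Over the whole step we arrive at a reaction energy in electronic energy between the minima at the two ends of the path at B3LYP-D3(BJ)/def2-SVP in the gas phase that comes to -20.3 kcal/mol. This step's reaction energy is better taken from ωB97M-V/def2-TZVP, which on the same geometries gives -31.7 kcal/mol.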